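Two bonds have to be made in `C1CC[CH:1]=[N+:3]([O-:6])C1.C[N:7]=[CH2:8]>>C[N:7]1[C@H:1]2CCCC[N:3]2[O:6][CH2:8]1`: C1-N7 and O6-C8. Nothing gets broken outright, as drawn. As drawn, from left to right, this step is a 1,3-dipolar cycloaddition of a nitrone to an imine.

The nitrone `C1CC[CH:1]=[N+:3]([O-:6])C1` is a six-membered ring of N3, C1 and four methylene carbons. C1 carries one hydrogen, is double-bonded to N3, and has a ring methylene as its other neighbour. N3 has a formal plus charge and is bonded to C1, to the far end of the methylene chain and to O6, which sits outside the ring with a formal minus charge. The two ends that react are C1 and O6, with N3 between them.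

The imine `C[N:7]=[CH2:8]` has a bare methylene end, C8, with two hydrogens. N7 is double-bonded to C8 and carries a methyl group. Pairing up: C1 of the nitrone meets N7 of the imine, and O6 meets C8. C1-N3 drops to a single bond, and N7-C8 drops to a single bond. At the saddle point the reacting atoms form a ring of five atoms, and the shape is exo.

The product `C[N:7]1[CH2:8][O:6][N:3]2CCCC[C@H:1]12` has a new five-membered ring of C1, N7, C8, O6 and N3, fused to the six-membered ring along C1-N3. C1 is now a stereocentre, drawn as one configuration, bearing N7 and its hydrogen. N7 bears C1, C8 and the methyl group, C8 is a methylene between N7 and O6, and N3 and O6 carry no formal charge.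

Counted from the separated molecules: electronic energies, gas phase, geometries from B3LYP-D3(BJ)/def2-SVP throughout. From B3LYP/def2-SVP to B3LYP-D3(BJ)/def2-SVP this step's barrier goes from 12.1 kcal/mol to 4.9 kcal/mol: by -7.2 kcal/mol. That move has a median of -8.0 kcal/mol in its class (56 steps computed alike) and runs from -9.1 kcal/mol to -6.7 kcal/mol in eight of ten: this step lies inside that span. In eight of ten or more of these steps the class's median, added to the barrier at B3LYP/def2-SVP, gave the barrier at B3LYP-D3(BJ)/def2-SVP to within 1.3 kcal/mol: on a next step of the class computed alike allow for that much. For this step the sum is 4.1 kcal/mol and the barrier at B3LYP-D3(BJ)/def2-SVP 4.9 kcal/mol: 0.8 kcal/mol apart, within the allowance; with nothing added the two barriers lie 7.2 kcal/mol apart; this step is one of the 56 steps counted.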